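`CC[N:3](O)[O:8][CH3:6]`

Question: what does exchanging the ethyl group on N3 for an isopropenyl group do to the shift of the methyl carbon C6 from O8 to N3?

As drawn, `CC[N:3](O)[O:8][CH3:6]` has three groups on N3: an ethyl group, a hydroxyl oxygen and the methoxy oxygen O8, which bears C6. The structure `C=C(C)[N:3](O)[O:8][CH3:6]` has the same hydroxyl oxygen and the same O8 with C6, and an isopropenyl group stands where the ethyl group stood. The varied group sits directly on N3, the atom that gains a bond. The isopropenyl group joins N3 through a carbon of its double bond. The two steps are `CC[N:3](O)[O:8][CH3:6]>>CC[N+:3](O)([O-:8])[CH3:6]` and `C=C(C)[N:3](O)[O:8][CH3:6]>>C=C(C)[N+:3](O)([O-:8])[CH3:6]`. In each, C6-N3 forms and C6-O8 breaks, and the reacting atoms N3, C6 and O8 form a ring of three atoms at the transition state. The products carry a formal positive charge on N3 and a formal negative charge on O8.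

The forecaster reasoned that the lone pair on N3 would attack C6. It reasoned that the barrier would depend mainly on how available that lone pair was. The forecaster expected the ethyl group to leave the lone pair localized. It expected the double bond of the isopropenyl group to conjugate with the lone pair in the reactant. The forecaster argued that this conjugation would have to be given up on the way to the transition state. It concluded that the ethyl member would have the lower barrier, and it judged how wide the gap would be.

Unless something else is named, an energy here is an electronic energy at ωB97M-V/def2-TZVP on geometries from B3LYP-D3(BJ)/def2-SVP in the gas phase, and a barrier is counted from the minimum at the reactant end of the path. The blind forecast that the ethyl member would have the lower barrier does not hold: the barrier in electronic energy above the minimum at the reactant end of the path at ωB97M-V/def2-TZVP//B3LYP-D3(BJ)/def2-SVP in the gas phase for the ethyl member, 71.3 kcal/mol, is higher than that for the isopropenyl member, 70.1 kcal/mol. As to the size of the gap, the blind forecast of 3.0 kcal/mol for the gap by which the ethyl member would lie below the other, both barriers taken in electronic energy above the minimum at the reactant end of the path at ωB97M-V/def2-TZVP//B3LYP-D3(BJ)/def2-SVP in the gas phase, came out 4.2 kcal/mol too large. Taken from one member to the other, the barrier in electronic energy above the minimum at the reactant end of the path at ωB97M-V/def2-TZVP//B3LYP-D3(BJ)/def2-SVP in the gas phase of the ethyl member lies 1.2 kcal/mol above that of the isopropenyl member.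

The next thing to ask about is the transition state of each member, taking C6-N3 on the atom that carries the varied group, then C6-O8. Bond orders are Wiberg bond orders in the IAO basis and charges are IAO charges, at B3LYP-D3(BJ)/def2-SVP. For these two bonds and the reacting atoms, the two members are about the same in the mean share of their change in bond order that the two forming and breaking bonds have made, the charge on N3, the charge on C6, the charge on O8 and the synchronicity, all at the transition state. As for the position on the path, the transition state is central in both members.

The steps end at `CC[N+](C)([O-])O` and `C=C(C)[N+](C)([O-])O`. The reaction energy in electronic energy between the minima at the two ends of the path at ωB97M-V/def2-TZVP//B3LYP-D3(BJ)/def2-SVP in the gas phase for the ethyl member, 4.4 kcal/mol, is lower than that for the isopropenyl member, 7.5 kcal/mol.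

The geometry calculation has barriers of its own. There the ethyl member has a barrier of 71.9 kcal/mol in electronic energy above the minimum at the reactant end of the path at B3LYP-D3(BJ)/def2-SVP in the gas phase for the ethyl member. The isopropenyl member shows a barrier of 71.0 kcal/mol in electronic energy above the minimum at the reactant end of the path at B3LYP-D3(BJ)/def2-SVP in the gas phase for the isopropenyl member.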